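The reaction as drawn is `[CH:6]#[N+:1][CH2-:7].FC(F)(F)[C:5]1=[CH:4]CCC1>>FC(F)(F)[C@@:5]12CCC[C@@H:4]1[CH2:7][N:1]=[CH:6]2`. On the alkene, C5 carries the trifluoromethyl group and belongs to the carbocycle, while its double-bond partner C4 carries one hydrogen. The other reactant is a three-atom chain: C6 is a terminal carbon with one hydrogen, triple-bonded to the positively charged N1, and C7 is a methylene end with a formal negative charge.

The step drawn here, read from left to right, is a 1,3-dipolar cycloaddition of a nitrile ylide to an alkene.

C6-C5 and C7-C4 are the new bonds, C6-N1 drops from a triple to a double bond, and C5-C4 drops to a single bond. The product is a bicycle in which a five-membered ring holding a carbon-nitrogen double bond is fused to the former cyclopentene ring.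

From the structures alone, one would expect two opposing influences on the barrier. The forecaster thought that nitrile ylides would be high in energy and would add readily to simple alkenes. It reasoned that the trifluoromethyl group would withdraw electrons from the double bond and would strengthen the main interaction with the filled orbital of the dipole. It judged that the substituents on C5 would work against this activation, and that both ends would have to bond in a single transition state. For the overall energy change, the forecaster reasoned that two pi bonds would give way to two sigma bonds, and that the high-energy dipole would be consumed.

A barrier is a statement about two points on a surface, so its definition comes first. What follows is electronic energy at ωB97M-V/def2-TZVP on geometries from B3LYP-D3(BJ)/def2-SVP in the gas phase, with each barrier counted from the separated molecules, wherever nothing else is named. Measured from the two free partners, the step has a barrier of 5.1 kcal/mol in electronic energy above the separated molecules at ωB97M-V/def2-TZVP//B3LYP-D3(BJ)/def2-SVP in the gas phase. As for the height of this climb, the blind forecast of 8.0 kcal/mol for the barrier in electronic energy above the separated molecules at ωB97M-V/def2-TZVP//B3LYP-D3(BJ)/def2-SVP in the gas phase lies 2.9 kcal/mol over the calculated value.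

The same saddle point also allows a second count. Counted this way, the step has a barrier of 9.8 kcal/mol in electronic energy above the complex of the two partners at ωB97M-V/def2-TZVP//B3LYP-D3(BJ)/def2-SVP in the gas phase. Counted from the complex of the two partners the barrier in electronic energy at B3LYP-D3(BJ)/def2-SVP in the gas phase is 6.4 kcal/mol higher than counted from the separated molecules. Keep basis-set superposition in mind: with a double-zeta basis, partners that sit close use each other's basis functions, so the complex and the saddle point both come out a few kcal/mol too low relative to the separated molecules.

The remaining variable here is the method applied to fixed structures. With the saddle point and the minima on both sides kept as optimised at B3LYP-D3(BJ)/def2-SVP, the barrier in electronic energy above the separated molecules in the gas phase comes to 2.0 kcal/mol at B3LYP-D3(BJ)/def2-SVP, 5.2 kcal/mol at M06-2X/def2-TZVP, 3.6 kcal/mol at PBE0-D3(BJ)/def2-TZVP and 5.1 kcal/mol at ωB97M-V/def2-TZVP. Taking the methods one at a time, set against B3LYP-D3(BJ)/def2-SVP, M06-2X/def2-TZVP//B3LYP-D3(BJ)/def2-SVP raises the barrier, counted from the separated molecules, by 3.2 kcal/mol; both barriers are in electronic energy in the gas phase. In the same comparison, set against B3LYP-D3(BJ)/def2-SVP, PBE0-D3(BJ)/def2-TZVP//B3LYP-D3(BJ)/def2-SVP raises the barrier, counted from the separated molecules, by 1.6 kcal/mol; both barriers are in electronic energy in the gas phase.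

The path ends in the bicyclic product. Its two end points show a reaction energy of -74.0 kcal/mol in electronic energy between the minima at the two ends of the path at ωB97M-V/def2-TZVP//B3LYP-D3(BJ)/def2-SVP in the gas phase. The same minima show a reaction energy of -66.3 kcal/mol in electronic energy between the minima at the two ends of the path at B3LYP-D3(BJ)/def2-SVP in the gas phase. The free molecules show a reaction energy of -78.6 kcal/mol in electronic energy between the separate, relaxed molecules of the two sides at ωB97M-V/def2-TZVP//B3LYP-D3(BJ)/def2-SVP in the gas phase. The blind forecast of -52.0 kcal/mol for the reaction energy in electronic energy between the separate, relaxed molecules of the two sides at ωB97M-V/def2-TZVP//B3LYP-D3(BJ)/def2-SVP in the gas phase lies 26.6 kcal/mol over the calculated value.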